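How far along its path does the saddle point of this step lie, and where does that place the step among others of its class?

At the reactant end of the path, before any bond has started to change, the amine borane `[BH3-][NH3+]` and the imine `CCC/C=N/C` are still two intact molecules. The step as drawn, with labels on the reacting atoms, is `[BH3-:9][NH3+:7].CCC/[CH:5]=[N:2]/C>>[BH2:9][NH2:7].CCC[CH2:5][NH:2]C`. The step drawn here, read from left to right, is a transfer of two hydrogens from an amine borane to an imine.

In the amine borane, B9 and N7 are joined by a single bond, drawn with a formal negative charge on boron and a formal positive charge on nitrogen. B9 bears three hydrogens, among them H9, and N7 bears three hydrogens, among them H7. Apart from the bond between them, only hydrogens sit on these two atoms. H7 and H9 therefore stand on neighbouring atoms. In the imine, C5 and N2 are joined by a double bond. C5 bears one hydrogen and a propyl chain, while N2 bears a methyl group and carries no hydrogen.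

Reading across the arrow, two bonds form: H7-N2 joins the hydrogen from N7 to the imine nitrogen, and H9-C5 joins the hydrogen from B9 to the imine carbon. Two bonds break: H7-N7 and B9-H9. Each atom of the boron-nitrogen pair thus gives up one hydrogen, and each atom of the imine double bond takes one up. C5-N2 drops to a single bond.

On the product side stand `[BH2:9][NH2:7]` and `CCC[CH2:5][NH:2]C`. In the first, B9 and N7 remain bonded to each other, each bears two hydrogens, and the formal charges of the reactant are gone. In the second, C5 bears the former H9, a second hydrogen and the propyl chain, and N2 bears the former H7, the methyl group and C5. The reacting atoms are therefore B9, N7, H7, H9, C5 and N2, and the propyl chain on C5 and the methyl group on N2 are the groups that sit directly on them.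

A bond's progress is the share made of its change in Wiberg bond order from end to end of the path; the energies, electronic, in the gas phase, at B3LYP-D3(BJ)/def2-SVP, count from the complex of the two partners. 19.4 kcal/mol up to the saddle point, -16.0 kcal/mol from end to end of the path. The saddle point in numbers: H7-N2 1.29 Å (bond order 0.44), H9-C5 1.64 Å (bond order 0.26), H7-N7 1.29 Å (bond order 0.46) and B9-H9 1.33 Å (bond order 0.67). On the mean the four forming and breaking bonds have come 36% of their way at the saddle point; the 36 steps of its class computed alike show a median of 38%, eight of ten between 36% and 41%: this step lies at the lower edge of that span. Of these steps the half with a reaction energy of -19.1 kcal/mol or under has its saddle points at a median of 38%, the other half at 38%: in this class the two halves do not part clearly; this step is of the less downhill half. Three classes computed alike, in the order of their median reaction energies, each with that median and with the median of how far the bonds have come at its saddle points: a retro-Diels-Alder loss of dinitrogen from the bicyclic adduct of an azine and an alkene, 196 steps: -35.2 kcal/mol, 39%; this step's class, 36 steps: -19.1 kcal/mol, 38%; a retro-hetero-Diels-Alder loss of carbon dioxide from a 3,6-dihydro-2-pyranone to a diene, 409 steps: -0.4 kcal/mol, 53%.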